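In the reaction `C[O:8][CH2:6][CH2:3]C=O>>C[O+:8]=[CH-:6].O=C[CH3:3]`, which bonds change, and what barrier belongs to the step?

In `C[O:8][CH2:6][CH2:3]C=O`, O8 is an ether oxygen that carries a methyl group and is bonded to C6. C6 is a methylene carbon that bears H6 and one further hydrogen. Its neighbour C3 is also a methylene carbon, and the other group on C3 is an aldehyde group. The reacting atoms thus lie side by side in an open chain, with the ether oxygen on one end of C6-C3 and the aldehyde group on the other.

What is called its class here: steps of two public data sets, computed anew, whose bonds form, break and change in order between the same elements and in the same pattern as this one's.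

The hydrogen H6 moves from C6 to C3: C6-H6 breaks and C3-H6 forms. C6-C3 breaks in the same step, and the chain parts into two molecules. O8-C6 rises to a double bond. The aldehyde group stays as drawn, its carbon-oxygen double bond intact on both sides of the arrow. Three of the four named atoms, C3, H6 and C6, form a ring at the saddle point, and O8-C6, a bond that changes, lies outside that ring.

One product, `[CH3:3]C=O`, is acetaldehyde, whose C3 now bears three hydrogens, the former H6 among them. The other, `[CH-:6]=[O+:8]C`, has C6 with a single hydrogen and a formal negative charge, and O8 with its methyl group and a formal positive charge.

The geometries come from B3LYP-D3(BJ)/def2-SVP; the barriers, electronic energies in the gas phase, count from the minimum at the reactant end of the path. This step's barrier is 74.8 kcal/mol at B3LYP/def2-SVP and 75.1 kcal/mol at B3LYP-D3(BJ)/def2-SVP: it moves by +0.3 kcal/mol. Among the 223 steps of its class computed alike the median move is -0.3 kcal/mol; between -0.6 kcal/mol and +0.2 kcal/mol lie eight of ten: this step lies over the upper end of that span. Between B3LYP/def2-SVP and B3LYP-D3(BJ)/def2-SVP the class's median move is small, -0.3 kcal/mol: on a next step of this class computed alike it is the allowance that counts: 0.5 kcal/mol around the barrier at B3LYP/def2-SVP with the median added, as in eight of ten or more of these steps. This step's own sum, 74.5 kcal/mol, misses its barrier at B3LYP-D3(BJ)/def2-SVP by 0.6 kcal/mol: more than the allowance; with nothing added the two barriers lie 0.3 kcal/mol apart; this step is one of the 223 steps counted.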